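Start with the bonds that have to be made and broken in `CC(=O)O[C@H:1]1[CH2:3][C:8](c2ccccc2)=[N:4]1>>CC(=O)O/[CH:1]=[N:4]\[C:8](c1ccccc1)=[CH2:3]`. C3-C1 breaks. C3-C8 rises to a double bond, and N4-C1 rises to a double bond. C8-N4 drops to a single bond. Now look at what carries those labels. The reactant is drawn with a four-membered ring. Around that ring run C1, C3, C8 and N4; C1 bears the acetoxy group and C8 bears the phenyl group. In the product the chain is open, C3 is a methylene end, and N4 links C8 to C1. As drawn, from left to right, this step is a four-electron ring opening of a 1-azetine.

So what do you want to know about this step? How high is the saddle point between these two structures, and what exactly do you mean when you say "the barrier"? Is it one number for one saddle point? And where does the step end, counted against where it began? You need a convention before you can talk about any of that. Energies are given in electronic energy at ωB97M-V/def2-TZVP//B3LYP-D3(BJ)/def2-SVP in the gas phase, unless something else is named, and a barrier is counted from the reactant at its lowest located minimum.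

On that footing the calculation finds a barrier of 43.7 kcal/mol in electronic energy above the reactant at its lowest located minimum at ωB97M-V/def2-TZVP//B3LYP-D3(BJ)/def2-SVP in the gas phase. What happens once the molecule vibrates? Bring in the zero-point energy and you reach a barrier of 41.7 kcal/mol in electronic energy with zero-point energy above the reactant at its lowest located minimum at ωB97M-V/def2-TZVP//B3LYP-D3(BJ)/def2-SVP in the gas phase. Seen as a shift, going from electronic energy to electronic energy with zero-point energy at B3LYP-D3(BJ)/def2-SVP in the gas phase lowers the barrier, counted from the reactant at its lowest located minimum, by 2.0 kcal/mol. What about thermal energy? Pass on to enthalpy, and the calculation places the saddle point at a barrier of 41.7 kcal/mol in enthalpy above the reactant at its lowest located minimum at ωB97M-V/def2-TZVP//B3LYP-D3(BJ)/def2-SVP in the gas phase.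

Next comes the quantity that enters the rate constant of the step, the difference between the transition state and the reactant at a given temperature and pressure. For this step you get a barrier of 41.4 kcal/mol in free energy (harmonic, 1 atm) above the reactant at its lowest located minimum at ωB97M-V/def2-TZVP//B3LYP-D3(BJ)/def2-SVP in the gas phase. The low modes deserve a question of their own: does their treatment move this number? Here the computed value is a barrier of 41.7 kcal/mol in free energy (low modes after Grimme, 1 atm) above the reactant at its lowest located minimum at ωB97M-V/def2-TZVP//B3LYP-D3(BJ)/def2-SVP in the gas phase. And the standard state? The harmonic treatment gives a barrier of 41.4 kcal/mol in free energy (harmonic, 1 M) above the reactant at its lowest located minimum at ωB97M-V/def2-TZVP//B3LYP-D3(BJ)/def2-SVP in the gas phase. The treatment of the low modes gives a barrier of 41.7 kcal/mol in free energy (low modes after Grimme, 1 M) above the reactant at its lowest located minimum at ωB97M-V/def2-TZVP//B3LYP-D3(BJ)/def2-SVP in the gas phase.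

That leaves the question of where the step leads. The step has a reaction energy in electronic energy between the minima at the two ends of the path at B3LYP-D3(BJ)/def2-SVP in the gas phase that comes to -5.5 kcal/mol. It also has a reaction energy in electronic energy between the minima at the two ends of the path at ωB97M-V/def2-TZVP//B3LYP-D3(BJ)/def2-SVP in the gas phase that comes to 0.2 kcal/mol.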